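On the left of `O=[c:6]1[o:2][n:9][c:1](-[c:5]2ccc(-c3c(F)c(F)c(F)c(F)c3F)s2)[o:7]1>>O=[C:6]=[O:2].Fc1c(F)c(F)c(-c2cc[c:5]([N:9]=[C:1]=[O:7])s2)c(F)c1F` stands a five-membered ring of C6, O2, N9, C1 and O7. C6 carries a carbonyl oxygen outside the ring and has O2 and O7 as its ring neighbours. C1 lies between N9 and O7 and carries a thiophene ring through C5. The other carbon next to sulfur in that thiophene carries a pentafluorophenyl group.

The step drawn here, read from left to right, is a loss of carbon dioxide from a dioxazolone to an isocyanate (the Lossen type).

Which bonds must change? Comparing the two sides, C5-N9 forms, while C5-C1, N9-O2 and C6-O7 break. C1-O7 rises to a double bond in the new isocyanate group, and O2-C6 rises to a double bond in the carbon dioxide.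

How high is the saddle point of this change, and how much does that number depend on the level? The saddle point and the minima on both sides were optimised at B3LYP-D3(BJ)/def2-SVP. Unless something else is named, an energy here is an electronic energy at B3LYP-D3(BJ)/def2-SVP in the gas phase and a barrier is counted from the reactant at its lowest located minimum. For this step, the calculation finds a barrier that comes to 40.7 kcal/mol above the reactant at its lowest located minimum, in electronic energy at B3LYP-D3(BJ)/def2-SVP in the gas phase. Between its two sides lies a reaction energy of -40.2 kcal/mol between the separate, relaxed molecules of the two sides, in electronic energy at B3LYP-D3(BJ)/def2-SVP in the gas phase.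

What do the other levels give? Each is a single point on the optimised structures. The first of them assigns the step a barrier that comes to 40.0 kcal/mol above the reactant at its lowest located minimum, in electronic energy at B3LYP/6-31G(d)//B3LYP-D3(BJ)/def2-SVP in the gas phase. For the two sides it has a reaction energy of -38.2 kcal/mol between the separate, relaxed molecules of the two sides, in electronic energy at B3LYP/6-31G(d)//B3LYP-D3(BJ)/def2-SVP in the gas phase. With B3LYP-D3(BJ)/def2-SVP as the reference, B3LYP/6-31G(d)//B3LYP-D3(BJ)/def2-SVP moves the barrier, counted from the reactant at its lowest located minimum, by no more than 0.7 kcal/mol, in electronic energy in the gas phase: the two values count as about the same.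

What about the next two levels, taking the smaller basis set to begin with? Here the step has a barrier that comes to 46.1 kcal/mol above the reactant at its lowest located minimum, in electronic energy at M06-2X/6-311+G(d,p)//B3LYP-D3(BJ)/def2-SVP in the gas phase. The two sides are separated by a reaction energy of -40.8 kcal/mol between the separate, relaxed molecules of the two sides, in electronic energy at M06-2X/6-311+G(d,p)//B3LYP-D3(BJ)/def2-SVP in the gas phase. With B3LYP-D3(BJ)/def2-SVP as the reference, M06-2X/6-311+G(d,p)//B3LYP-D3(BJ)/def2-SVP gives a barrier, counted from the reactant at its lowest located minimum, that is 5.4 kcal/mol higher, in electronic energy in the gas phase. Its partner yields a barrier that comes to 48.9 kcal/mol above the reactant at its lowest located minimum, in electronic energy at M06-2X/def2-TZVP//B3LYP-D3(BJ)/def2-SVP in the gas phase. Its figure for the two sides is a reaction energy of -38.4 kcal/mol between the separate, relaxed molecules of the two sides, in electronic energy at M06-2X/def2-TZVP//B3LYP-D3(BJ)/def2-SVP in the gas phase. With B3LYP-D3(BJ)/def2-SVP as the reference, M06-2X/def2-TZVP//B3LYP-D3(BJ)/def2-SVP gives a barrier, counted from the reactant at its lowest located minimum, that is 8.2 kcal/mol higher, in electronic energy in the gas phase.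

And the remaining two levels, again one basis set after the other? The split-valence member assigns a barrier that comes to 48.2 kcal/mol above the reactant at its lowest located minimum, in electronic energy at PBE0-D3(BJ)/def2-SVP//B3LYP-D3(BJ)/def2-SVP in the gas phase. Across the step it has a reaction energy of -34.9 kcal/mol between the separate, relaxed molecules of the two sides, in electronic energy at PBE0-D3(BJ)/def2-SVP//B3LYP-D3(BJ)/def2-SVP in the gas phase. With B3LYP-D3(BJ)/def2-SVP as the reference, PBE0-D3(BJ)/def2-SVP//B3LYP-D3(BJ)/def2-SVP gives a barrier, counted from the reactant at its lowest located minimum, that is 7.5 kcal/mol higher, in electronic energy in the gas phase. The triple-zeta member assigns a barrier that comes to 45.6 kcal/mol above the reactant at its lowest located minimum, in electronic energy at PBE0-D3(BJ)/def2-TZVP//B3LYP-D3(BJ)/def2-SVP in the gas phase. Across the step it has a reaction energy of -35.4 kcal/mol between the separate, relaxed molecules of the two sides, in electronic energy at PBE0-D3(BJ)/def2-TZVP//B3LYP-D3(BJ)/def2-SVP in the gas phase. With B3LYP-D3(BJ)/def2-SVP as the reference, PBE0-D3(BJ)/def2-TZVP//B3LYP-D3(BJ)/def2-SVP gives a barrier, counted from the reactant at its lowest located minimum, that is 4.9 kcal/mol higher, in electronic energy in the gas phase.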